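`[H]/N=[C:9]1\O[NH:5][CH:6](O)[CH2:8]1`

Which of the bonds N5-C9, C8-C9, C6-N5 and C6-C8 have to be made and which have to be broken in `[H]/N=[C:9]1\O[NH:5][CH:6](O)[CH2:8]1>>O[CH:6]=[CH2:8].[H]/N=[C:9]1\O[NH:5]1`? In this step a carbon-nitrogen bond forms, a carbon-carbon bond breaks, a carbon-nitrogen bond breaks and a carbon-carbon single bond becomes a double bond; the steps of its class, steps that start from one molecule, taken from two public data sets and computed anew, all share this pattern of bonds between the same elements. Membership goes by the changing bonds and by which of them share an atom, not by what else the molecule bears; the largest member has 10 non-hydrogen atoms.

What does the reactant hold? It is one molecule with a five-membered ring made of C9, an oxygen, N5, C6 and C8. The ring oxygen links C9 to N5.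

What sits at the reacting atoms? C9 carries the ring oxygen and an exocyclic imino group, whose nitrogen bears one hydrogen. N5 carries the ring oxygen and one hydrogen. C6 carries a hydroxyl group and one hydrogen. C8 is a methylene group between C6 and C9.

Which bond does what? N5-C9 forms, a new bond between two atoms that the ring oxygen already links. C8-C9 breaks. C6-N5 breaks. C6-C8 rises to a double bond. At the saddle point, the reacting atoms N5, C6, C8 and C9 make up a ring of four atoms.

What is new in the products? Two molecules stand where the five-membered ring stood. One is vinyl alcohol, with the hydroxyl group on C6 and C8 as its methylene end. The other is a three-membered ring of C9, the oxygen and N5, in which N5 now bears C9 in place of C6, and C9 now bears N5 in place of C8.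

The two barriers are taken from the minimum at the reactant end of the path; one level serves throughout, B3LYP-D3(BJ)/def2-SVP, for geometries and harmonic frequencies too; free energies are for an ideal gas at 1 atm, 298.15 K; in this class one molecule passes through the saddle point. The Gibbs free energy of activation is the electronic barrier plus the changes in zero-point energy and thermal enthalpy, plus the entropy term, which is minus the temperature times the change in entropy. The electronic barrier of this step, 89.6 kcal/mol, becomes 85.7 kcal/mol in free energy: the correction amounts to -3.9 kcal/mol. A lone molecule gives up neither its translation nor much of its rotation on the way up, so the entropy term stays small: -0.4 kcal/mol. The class is counted over 387 steps: their median correction is -1.9 kcal/mol, and four in five of them fall between -3.4 kcal/mol and -0.8 kcal/mol; the step told here lies under that range. An estimate for a further step of the class: its electronic barrier with 1.9 kcal/mol taken off, give or take 1.5 kcal/mol; at least four counted steps in five bear that out. Here: 87.7 kcal/mol with the median correction, 85.7 kcal/mol by the calculation: 2.0 kcal/mol apart, outside the margin.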